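`[RhH2+:6]<-1<-2(<-[OH:4]C)(<-[CH:7](CO[C@]3([O:5]C(Nc4ccc(cc34)Cl)=O)C(F)(F)F)=[CH2:2]1)<-[P:3](C)(C)CCC[P:8]2(C)C`

The drawing opens at a chlorine on a benzene ring, fused to a six-membered ring that holds O5 and a carbonyl; the quaternary carbon of that ring bears a trifluoromethyl group and an ether oxygen, from which a methylene leads to C7 and, through the alkene C7-C2, to Rh6: `[RhH2+:6]<-1<-2(<-[OH:4]C)(<-[CH:7](CO[C@]3([O:5]C(Nc4ccc(cc34)Cl)=O)C(F)(F)F)=[CH2:2]1)<-[P:3](C)(C)CCC[P:8]2(C)C>>[RhH+:6]<-1(<-[P:8](C)(C)CCC[P:3]1(C)C)(<-[OH:4]C)[C@@H:7](CO[C@@]1(C(F)(F)F)[O:5]C(Nc2c1cc(cc2)Cl)=O)[CH3:2]`. What happens here is a hydride shift from a cationic rhodium dihydride to the end carbon of a bound alkene. In the starting complex Rh6 holds bis(dimethylphosphino)propane and methanol. At the start the alkene is already lined up with the bond from Rh6 to H6. A neural network potential named OrbMol v2 yielded the geometries and energies. The system bears a single positive charge, with no counterion.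

The forecaster had the structures, the kind of step and a remark on the starting form, and no number. Rh6 was read as a cationic centre, held by two compact, electron-rich phosphines, with methanol as a weak, labile donor. Little reorganisation seemed needed, and with an electrophilic alkene and a hydridic H6, the forecaster anticipated a small barrier. H6 was sent to the unhindered C2, leaving Rh6 on the secondary C7, where the nearby oxygen helped the metal-carbon bond and crowding took part of that gain back. Trading a metal-hydrogen bond and a pi bond for two sigma bonds looked favourable, but the unsaturated, five-coordinate product limited the forecast to moderate exothermicity. An exothermic step with a low barrier pointed to an early to intermediate saddle point, with H6 bridging towards C2.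

C2-H6 forms while Rh6-H6 and Rh6-C2 turn into an agostic contact. Rh6-H6 is 1.58 Å in the starting form, 1.62 Å at the top of the barrier and 1.86 Å in the final form. The guess for Rh6-H6 at the saddle, 1.68 Å, turned out 0.06 Å too long. Rh6-C2 is 2.25 Å in the starting form, 2.23 Å at the top of the barrier and 2.33 Å in the final form. No length is given for C2-H6 at the saddle point, where the method is less certain. C2-H6 is 1.18 Å in the final form. At the end H6 and C2 are held by Rh6 in an agostic contact, which the drawing omits. C7-C2 is 1.38 Å in the starting form, 1.42 Å at the top of the barrier and 1.50 Å in the final form, and at the top of the barrier Rh6-C7 is 2.16 Å, in the final form 2.07 Å. At the top of the barrier the angle C7-Rh6-H6 comes to about 85°; it is about 100° in the starting form and 69° in the final form. Rh6-P3 runs from 2.26 Å in the starting form to 2.30 Å at the top of the barrier and to 2.36 Å in the final form, and at the top of the barrier Rh6-P8 stands at 2.32 Å; it is 2.36 Å in the starting form and 2.23 Å in the final form. Between methanol and the ring, the distance H4···O5 passes from 2.0 Å in the starting form to 1.9 Å at the top of the barrier and to 1.9 Å in the final form.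

OrbMol v2 was fitted to ωB97M-V/def2-TZVPD, and a small network taught at that level on similar steps corrected the electronic energies. Electronic energies contain no zero-point energy, and a hydrogen moves in this step. Values are gas-phase electronic energy, measured from the starting form. The step crosses a saddle point 2.6 kcal/mol above the start. The path was followed from one initial conformer. The forecast of 5.0 kcal/mol for the barrier turned out 2.4 kcal/mol too high. The end lies 3.9 kcal/mol below the start, which leaves an activation barrier of 6.5 kcal/mol for the way back. The forecast of -9.0 kcal/mol for the end minus the start ended up 5.1 kcal/mol too low. One barrier of the step, forward or back, lies near the method's error. Forms with the ligands rearranged were not computed.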